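What does "the barrier" of this step mean, when one saddle point can be quoted as so many numbers?

Let us start with the drawing, before any number. In `[CH2:8]=[S+:1][O-:6]` the methylene end C8 is joined to S1, which carries the formal plus charge, and S1 is joined to O6, which carries the formal minus charge. In `[CH:3]#[C:2]C` the methyl group sits on C2 of the triple bond, and C3 carries a hydrogen. C8-C3 and O6-C2 are the new bonds. They close a ring of five atoms in `C[C:2]1=[CH:3][CH2:8][S:1][O:6]1`. C8-S1 drops to a single bond, and C3-C2 goes from triple to double.

From these structures alone, a blind forecaster would weigh the climb and the overall energy change. The forecaster reasoned that the methyl group on C2 would polarise the triple bond in the direction this path requires. It thought that bending the linear triple bond would cost energy. The forecaster reasoned that exchanging two pi bonds for two new sigma bonds would pay off strongly. It expected the weak sulfur-oxygen single bond to work against this, and it still expected a clearly downhill step.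

Now we need a convention. Unless something else is named, an energy here is an electronic energy at ωB97M-V/def2-TZVP on geometries from B3LYP-D3(BJ)/def2-SVP in the gas phase, and a barrier is counted from the separated molecules. The climb to the saddle point comes out as a 20.9 kcal/mol barrier in electronic energy above the separated molecules at ωB97M-V/def2-TZVP//B3LYP-D3(BJ)/def2-SVP in the gas phase. The blind forecast of 16.0 kcal/mol for the barrier in electronic energy above the separated molecules at ωB97M-V/def2-TZVP//B3LYP-D3(BJ)/def2-SVP in the gas phase lies 4.9 kcal/mol under the calculated value. The step as a whole carries a reaction energy of -53.4 kcal/mol in electronic energy between the separate, relaxed molecules of the two sides at ωB97M-V/def2-TZVP//B3LYP-D3(BJ)/def2-SVP in the gas phase. As for the overall energy change, the blind forecast of -38.0 kcal/mol for the reaction energy in electronic energy between the separate, relaxed molecules of the two sides at ωB97M-V/def2-TZVP//B3LYP-D3(BJ)/def2-SVP in the gas phase lies 15.4 kcal/mol over the calculated value.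

That barrier is one kind of energy, so let us walk through the others. Zero-point energy brings us to a 22.3 kcal/mol barrier in electronic energy with zero-point energy above the separated molecules at ωB97M-V/def2-TZVP//B3LYP-D3(BJ)/def2-SVP in the gas phase. Enthalpy gives a 21.6 kcal/mol barrier in enthalpy above the separated molecules at ωB97M-V/def2-TZVP//B3LYP-D3(BJ)/def2-SVP in the gas phase. The harmonic treatment of free energy yields a 33.1 kcal/mol barrier in free energy (harmonic, 1 atm) above the separated molecules at ωB97M-V/def2-TZVP//B3LYP-D3(BJ)/def2-SVP in the gas phase. Handling the low modes after Grimme yields a 33.2 kcal/mol barrier in free energy (low modes after Grimme, 1 atm) above the separated molecules at ωB97M-V/def2-TZVP//B3LYP-D3(BJ)/def2-SVP in the gas phase.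

One choice remains. The standard state of a free energy is the reference condition at which each species is counted: a fixed pressure for a gas, a fixed concentration for a dissolved species. On the molar standard state, the harmonic treatment gives a 31.2 kcal/mol barrier in free energy (harmonic, 1 M) above the separated molecules at ωB97M-V/def2-TZVP//B3LYP-D3(BJ)/def2-SVP in the gas phase. With the low modes after Grimme, the calculation arrives at a 31.3 kcal/mol barrier in free energy (low modes after Grimme, 1 M) above the separated molecules at ωB97M-V/def2-TZVP//B3LYP-D3(BJ)/def2-SVP in the gas phase.

Finally, keep the structures fixed and change the method. On the geometries optimised at B3LYP-D3(BJ)/def2-SVP, the saddle point's and those of the minima on both sides, the barrier in electronic energy above the separated molecules in the gas phase comes to 11.0 kcal/mol at B3LYP-D3(BJ)/def2-SVP, 17.4 kcal/mol at B3LYP-D3(BJ)/def2-TZVP, 20.5 kcal/mol at M06-2X/def2-TZVP, 16.2 kcal/mol at PBE0-D3(BJ)/def2-TZVP and 20.9 kcal/mol at ωB97M-V/def2-TZVP. Each entry can also be read as a shift from the level that supplied the geometries. Taking them in turn, set against B3LYP-D3(BJ)/def2-SVP, B3LYP-D3(BJ)/def2-TZVP//B3LYP-D3(BJ)/def2-SVP raises the barrier, counted from the separated molecules, by 6.4 kcal/mol, both in electronic energy in the gas phase. Next, set against B3LYP-D3(BJ)/def2-SVP, M06-2X/def2-TZVP//B3LYP-D3(BJ)/def2-SVP raises the barrier, counted from the separated molecules, by 9.5 kcal/mol, both in electronic energy in the gas phase. Finally, set against B3LYP-D3(BJ)/def2-SVP, PBE0-D3(BJ)/def2-TZVP//B3LYP-D3(BJ)/def2-SVP raises the barrier, counted from the separated molecules, by 5.1 kcal/mol, both in electronic energy in the gas phase.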